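Two structures, one step: `C/[N:8]=[C:3](C(F)F)/[CH:9]=[CH:5]\[O:6][Si:1](C)(C)C>>C[N:8](/[C:3](C(F)F)=[CH:9]\[CH:5]=[O:6])[Si:1](C)(C)C`. The forecaster thought at once of silicon briefly sharing its bonding between oxygen and nitrogen. It argued that silicon would tolerate expanded coordination well. The forecaster pictured both silicon bonds stretched at the transition state.

Now I read the drawing myself. On the left Si1 sits on O6, and N8 is an imine nitrogen double-bonded to C3. On the right Si1 sits on N8, and O6 is the oxygen of an aldehyde. N8-Si1 forms. O6-Si1 breaks. Between them the chain runs N8, C3, C9, C5, O6. N8-C3 drops to a single bond, and C9-C5 drops to a single bond. C3-C9 rises to a double bond, and C5-O6 rises to a double bond. C3 carries a difluoromethyl group and N8 carries a methyl group. As drawn, from left to right, this step is a 1,5-shift of a silyl group from oxygen to nitrogen.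

Back to the forecaster's line of thought. The forecaster reasoned that the difluoromethyl group would pull electron density from N8. It reasoned that the nitrogen lone pair would then be a weaker nucleophile toward silicon. That should raise the barrier. The forecaster judged the oxygen-silicon bond being traded away to be stronger than the nitrogen-silicon bond being gained. It judged that the conjugated aldehyde would be no more stabilised than the conjugated imine. The forecaster concluded that the step should be uphill. It inferred that the transition state should lean toward the product. It expected the N8-Si1 contact to be already shorter than the departing O6-Si1 contact. It concluded that the transition state would be late. It guessed a figure for the barrier and one for each of the two silicon distances.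

Now I go to the calculation. Energies need a convention. Energies are given in free energy (harmonic, 1 atm) at ωB97M-V/def2-TZVP//B3LYP-D3(BJ)/def2-SVP in the gas phase, unless something else is named, and a barrier is counted from the reactant at its lowest located minimum. How high is the climb? With the saddle point and the minima on both sides kept as optimised at B3LYP-D3(BJ)/def2-SVP, the barrier in free energy (harmonic, 1 atm) above the reactant at its lowest located minimum in the gas phase comes to 13.3 kcal/mol at B3LYP-D3(BJ)/def2-SVP, 14.5 kcal/mol at M06-2X/6-311+G(d,p), 13.9 kcal/mol at M06-2X/6-31G(d), 10.7 kcal/mol at PBE0-D3(BJ)/def2-SVP and 14.3 kcal/mol at ωB97M-V/def2-TZVP. The blind forecast of 26.0 kcal/mol for the barrier in free energy (harmonic, 1 atm) above the reactant at its lowest located minimum at ωB97M-V/def2-TZVP//B3LYP-D3(BJ)/def2-SVP in the gas phase was 11.7 kcal/mol too high. Between the two sides the calculation has a reaction energy of 4.5 kcal/mol in free energy (harmonic, 1 atm) between the separate, relaxed molecules of the two sides at ωB97M-V/def2-TZVP//B3LYP-D3(BJ)/def2-SVP in the gas phase. Does a surrounding medium move the barrier? Going from the gas phase to the SMD (solvation model based on density) continuum model of acetonitrile at B3LYP-D3(BJ)/def2-SVP, in electronic energy, moves the barrier, counted from the reactant at its lowest located minimum, by 0.5 kcal/mol, which counts as about the same. The second medium is next. Going from the gas phase to the SMD (solvation model based on density) continuum model of toluene at B3LYP-D3(BJ)/def2-SVP, in electronic energy, moves the barrier, counted from the reactant at its lowest located minimum, by 0.5 kcal/mol, which counts as about the same.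

I turn to geometry. I want the bond that forms. Its reference is N8-Si1 at 1.82 Å at the product end of the path. The optimised structure has N8-Si1 at 2.04 Å at the transition state. The forecast of 2.10 Å for N8-Si1 was 0.06 Å too long, which counts as a hit. Now the bond that breaks. Its reference is O6-Si1 at 1.72 Å at the reactant end of the path. The calculation then has O6-Si1 at 1.91 Å at the transition state. The forecast of 2.18 Å for O6-Si1 was 0.27 Å too long. The guess that N8-Si1 would already be shorter than O6-Si1 at the transition state does not hold.

I am done with lengths. Bond orders are next. The bond orders are of Wiberg's kind, in the IAO basis and the charges are IAO charges, at B3LYP-D3(BJ)/def2-SVP. The two silicon bonds show an N8-Si1 bond order of 0.49 at the transition state and an O6-Si1 bond order of 0.45. On the chain I find a C3-C9 bond order of 1.29 and a C5-O6 bond order of 1.39. Beside them stand an N8-C3 bond order of 1.54 and a C9-C5 bond order of 1.44. Now the charges, atom by atom. The migrating silicon has Si1 with a charge of 1.29 e at the reactant end of the path and Si1 with a charge of 1.20 e at the transition state. The oxygen has O6 with a charge of -0.53 e at the reactant end of the path and O6 with a charge of -0.47 e at the transition state.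

How far has each silicon bond come? N8-Si1 has covered 63% of the way to its product bond order, and O6-Si1 has covered 38% of the way to its product bond order. Which of the two is in front? At the transition state, N8-Si1 is further along than O6-Si1. On average the two forming and breaking bonds stand at 50% of their change in bond order at the transition state. One more measure of balance: the structure carries a synchronicity of 0.75 at the transition state. That leaves the look of the transition state: the blind forecast that the transition state would be late does not hold: this is a central transition state.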